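How high is the barrier of this step, and how much does that number depend on the level of theory?

Two bonds have to be made in `CC(C)/[CH:3]=[S+:4]/[O-:2].CC(=O)[C:6](C)=[CH2:9]>>CC(=O)[C@:6]1(C)[O:2][S:4][C@@H:3](C(C)C)[CH2:9]1`: C3-C9 and O2-C6. C3-S4 drops to a single bond, and C9-C6 drops to a single bond. The step drawn here, read from left to right, is a 1,3-dipolar cycloaddition of a sulfine (a thiocarbonyl oxide) to an alkene.

Look at what each atom carries. C3 bears the isopropyl group and a double bond to S4, and S4 holds O2. C6 bears a methyl group and an acetyl group, and C9 is the methylene end of the alkene. The product has a five-membered ring that runs O2, S4, C3, C9, C6.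

The saddle point between these two sides is exo, with the acetyl carbonyl group s-cis to the reacting C9-C6 double bond, and its reacting atoms form a ring of five atoms. The saddle point and the minima on both sides were optimised at B3LYP-D3(BJ)/def2-SVP in gas phase, and every other level is a single point on those geometries. Two questions are open. How high does the saddle point stand above the separated molecules at each level? And what does each change of level do to that number?

What follows is electronic energy at B3LYP-D3(BJ)/def2-SVP in the gas phase wherever nothing else is named, with each barrier counted from the separated molecules.

Take the shifts before the barriers. To begin with the dispersion term, at B3LYP-D3(BJ)/def2-SVP, in electronic energy, the D3(BJ) dispersion term lowers the barrier, counted from the separated molecules, by 10.4 kcal/mol. Two further levels remain, and the step from the geometry's own level to the first of them comes next: going from B3LYP-D3(BJ)/def2-SVP to M06-2X/6-31G(d)//B3LYP-D3(BJ)/def2-SVP, in electronic energy in the gas phase, raises the barrier, counted from the separated molecules, by 3.8 kcal/mol. For the second of them, going from B3LYP-D3(BJ)/def2-SVP to M06-2X/def2-TZVP//B3LYP-D3(BJ)/def2-SVP, in electronic energy in the gas phase, raises the barrier, counted from the separated molecules, by 11.4 kcal/mol.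

Now the barriers themselves, in the same order of levels. Keeping the structures of the saddle point and of the minima on both sides as B3LYP-D3(BJ)/def2-SVP gave them, the barrier in electronic energy above the separated molecules in the gas phase is 2.1 kcal/mol at B3LYP-D3(BJ)/def2-SVP, 12.5 kcal/mol at B3LYP/def2-SVP, 5.8 kcal/mol at M06-2X/6-31G(d) and 13.5 kcal/mol at M06-2X/def2-TZVP.

What energy separates the two sides of the step, with the levels in that same order? The calculation gives a reaction energy of -46.3 kcal/mol in electronic energy between the separate, relaxed molecules of the two sides at B3LYP-D3(BJ)/def2-SVP in the gas phase. With the dispersion term removed, the step has a reaction energy of -36.8 kcal/mol in electronic energy between the separate, relaxed molecules of the two sides at B3LYP/def2-SVP//B3LYP-D3(BJ)/def2-SVP in the gas phase. The first of the two further levels has a reaction energy of -54.1 kcal/mol in electronic energy between the separate, relaxed molecules of the two sides at M06-2X/6-31G(d)//B3LYP-D3(BJ)/def2-SVP in the gas phase. The second of them has a reaction energy of -38.2 kcal/mol in electronic energy between the separate, relaxed molecules of the two sides at M06-2X/def2-TZVP//B3LYP-D3(BJ)/def2-SVP in the gas phase.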